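`C[C:2]([N+](=O)[O-])=[CH2:8].Fc1c(F)c(F)c([C:5](=[O:4])[O:3][OH:9])c(F)c1F>>C[C@:2]1([N+](=O)[O-])[CH2:8][O:9]1.Fc1c(F)c(F)c([C:5]([OH:4])=[O:3])c(F)c1F`

`C[C:2]([N+](=O)[O-])=[CH2:8].Clc1ccc([C:5](=[O:4])[O:3][OH:9])cc1>>C[C@:2]1([N+](=O)[O-])[CH2:8][O:9]1.Clc1ccc([C:5]([OH:4])=[O:3])cc1`

Read from left to right, both reactions drawn here are of one class: each is an epoxidation of an alkene by a peracid (the Prilezhaev reaction).

In the pentafluorophenyl member and the 4-chlorophenyl member the alkene is one and the same molecule, and the reacting atoms carry the same labels. Its carbon C2 bears a methyl group and a nitro group, and C8 is its methylene end, joined to C2 by the double bond. The second reactant in each member is a peracid: the carbonyl carbon C5 holds O4 by a double bond and O3 by a single bond, O3 is bonded to O9, and O9 carries H9. C8-O9 and C2-O9 form, and H9-O4 forms as well. O9-O3 and O9-H9 break. C8-C2 drops to a single bond, O3-C5 rises to a double bond, and C5-O4 drops to a single bond. The one group that is changed stands on C5. In the pentafluorophenyl member it is a benzene ring with fluorine on all five free positions; in the 4-chlorophenyl member it is a benzene ring with chlorine para to C5 and hydrogen on the other four free positions. C5 itself neither gains nor loses a bond as drawn; it is next to O3, which loses O9, and to O4, which gains H9. The alkene becomes the same epoxide in both members, a three-membered ring of two carbons and one oxygen. In it C2 keeps the methyl and nitro groups and is bonded to C8 and O9. The peracid becomes a carboxylic acid, with O3 now the carbonyl oxygen and O4 bearing the former H9.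

Two barriers that lie 1.0 kcal/mol or less apart count as too close to call; a barrier means, for both members, the height above the separated molecules; no structure is optimised anew in the solvent model: the geometries are the gas-phase ones; the numbers compared are electronic energies at B3LYP-D3(BJ)/def2-SVP. The pentafluorophenyl member comes to a barrier of 14.9 kcal/mol in the gas phase, the 4-chlorophenyl member to one of 16.1 kcal/mol; the gap is 1.2 kcal/mol, and the lower barrier is the pentafluorophenyl member's. For the pentafluorophenyl member the barrier in a conductor-like polarizable continuum model of acetonitrile is 13.5 kcal/mol, for the 4-chlorophenyl member it is 15.0 kcal/mol: the two lie 1.5 kcal/mol apart, and the pentafluorophenyl member has the lower barrier. With the change of medium the pentafluorophenyl member's barrier moves by -1.4 kcal/mol and the 4-chlorophenyl member's by -1.1 kcal/mol; the gap between the two, counted as the 4-chlorophenyl member's barrier less the pentafluorophenyl member's, changes from +1.2 kcal/mol to +1.5 kcal/mol, by 0.3 kcal/mol. With 539 pairs of 397 reactions of this class counted, by size, the median move is 1.7 kcal/mol for a barrier and 0.5 kcal/mol for a gap, and eight gaps of ten move by 1.3 kcal/mol or less; where the gap is called in the gas phase, in 380 pairs, the order holds in the conductor-like model of acetonitrile in 320, turns in 3 and is too close to call in 57; the count holds this pair too. Where a further pair of the class comes in, the gap in the conductor-like model of acetonitrile is usually found within 1.3 kcal/mol of the gap in the gas phase; the barriers themselves move at least twice as far: 1.7 kcal/mol in the median against 0.5 kcal/mol; the 1.3 kcal/mol comes from the spread of the gaps' moves and holds nothing of the error of the continuum model. With 0.3 kcal/mol, the move of this pair's gap lies within the 1.3 kcal/mol that eight of ten keep; the pentafluorophenyl member has the lower barrier in the gas phase and in the conductor-like model of acetonitrile alike: the order holds.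

How often such an estimate holds was counted on some computed cases of the class; for further cases it may hold less often.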